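`FC(F)(F)[C:8](=[O:6])[CH-:1][N+:4]#[C:2]c1ccco1`

Both reactions share everything except one group. Each starts from the same chain of atoms: C2 is triple-bonded to N4, N4 carries a formal positive charge and is joined to C1, and C1 carries a formal negative charge and is joined to C8. C8 is double-bonded to O6 and also bears a trifluoromethyl group. The 2-furyl member is drawn as `FC(F)(F)[C:8](=[O:6])[CH-:1][N+:4]#[C:2]c1ccco1>>FC(F)(F)[c:8]1[o:6][c:2](-c2ccco2)[n:4][cH:1]1`, and the isopropyl member as `CC(C)[C:2]#[N+:4][CH-:1][C:8](C(F)(F)F)=[O:6]>>CC(C)[c:2]1[n:4][cH:1][c:8](C(F)(F)F)[o:6]1`. Each product contains a five-membered ring with one oxygen and one nitrogen. In each reaction the new bond C2-O6 forms and closes that ring. In the same step C8-O6 drops to a single bond and C1-C8 gains double-bond character, while C2-N4, triple in the reactant, becomes a ring bond of the product.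

The one change sits on C2, an atom that gains a bond in this step. In one member C2 is joined to a carbon of a furan ring, and in the other to the central carbon of an isopropyl group. C1, N4, C8 and O6 carry the same neighbours in both reactions. Three questions are open. What does the exchange on C2 do to the barrier? What does each transition state look like? Where does each step end?

The barrier comes first, and it needs a convention: energies are given in electronic energy at ωB97M-V/def2-TZVP//B3LYP-D3(BJ)/def2-SVP in the gas phase and a barrier is counted from the reactant at its lowest located minimum, unless something else is named. In the calculation the 2-furyl member has a barrier of 0.3 kcal/mol in electronic energy above the reactant at its lowest located minimum at ωB97M-V/def2-TZVP//B3LYP-D3(BJ)/def2-SVP in the gas phase for the 2-furyl member. The isopropyl member shows a barrier of -0.7 kcal/mol in electronic energy above the reactant at its lowest located minimum at ωB97M-V/def2-TZVP//B3LYP-D3(BJ)/def2-SVP in the gas phase for the isopropyl member. Set side by side, the barrier in electronic energy above the reactant at its lowest located minimum at ωB97M-V/def2-TZVP//B3LYP-D3(BJ)/def2-SVP in the gas phase of the isopropyl member lies 1.1 kcal/mol below that of the 2-furyl member.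

The group was exchanged on C2, and the bond to examine at the transition state is the one that C2 gains. The bond orders are of Wiberg's kind, in the IAO basis, at B3LYP-D3(BJ)/def2-SVP. How far has C2-O6 come at each saddle point? The share of its change in bond order that C2-O6 has made at the transition state of the 2-furyl member, 10%, and that at the transition state of the isopropyl member, 5%, are about the same. As for the place of the saddle point on the path, the transition state is early in both members.

Where does each step end, once the ring has closed? For the two products, the reaction energy in electronic energy between the reactant and the product, each at its lowest located minimum at ωB97M-V/def2-TZVP//B3LYP-D3(BJ)/def2-SVP in the gas phase for the 2-furyl member, -45.5 kcal/mol, and that for the isopropyl member, -46.3 kcal/mol, are about the same. A last comparison takes the barriers from the method that supplied the optimised structures: the barrier in electronic energy above the reactant at its lowest located minimum at B3LYP-D3(BJ)/def2-SVP in the gas phase for the 2-furyl member, 1.7 kcal/mol, and that for the isopropyl member, 1.0 kcal/mol, are about the same.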